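The forecaster could see the two drawn molecules, the product, the bonds that change and the level of theory that was asked for. It could see no energy, no distance and no bond order from the calculation.

What do the structures show? Partner A is `[N-:3]=[N+:7]=[O:4]`, which bears N3, O4 and N7, and partner B is `CC(=O)O[CH:2]=[C:1](C)C`, which bears C1 and C2. The product `CC(=O)O[C@H:2]1[O:4][N:7]=[N:3][C:1]1(C)C` is a ring of five atoms as drawn. To close it, O4-C2 forms and N3-C1 forms. C1 carries two methyl groups, and C2 carries the acetoxy group.

How high would the barrier be? The forecaster reasoned that partner A is a very stable molecule that gives up little in return for bond formation. It expected the acetoxy group to push electron density toward C1, and it expected this to take something off the barrier.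

Which lengths would the new bonds have at the saddle point? The forecaster thought that N3 would reach toward C1 first, with O4 closing onto C2 afterwards. It therefore expected the distance from N3 to C1 to be the shorter of the two.

Where on the path would the saddle point lie? The forecaster reasoned that the reaction should be only moderately exothermic and that partner A would resist bending. It guessed a geometry midway along the path.

Now the geometry that the calculation finds. The five reacting atoms form a ring at the saddle point, which has an O4-C2 distance of 2.13 Å at the transition state. On this contact, the forecast of 2.40 Å for O4-C2 was 0.27 Å too long.

The other new bond comes next. The optimised structure has an N3-C1 distance of 2.00 Å. The forecast of 2.05 Å for N3-C1 was 0.05 Å too long, which counts as a hit.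

What does the bending of each partner cost? A word on conventions belongs here: what follows is electronic energy at ωB97M-V/def2-TZVP on geometries from B3LYP-D3(BJ)/def2-SVP in the gas phase wherever nothing else is named, with each barrier counted from the complex of the two partners. Pulling the two molecules into their shapes at the saddle point takes energy, and the electronic distortion energy of partner B at B3LYP-D3(BJ)/def2-SVP in the gas phase, 11.1 kcal/mol, is smaller than that of partner A, 36.3 kcal/mol. Against this stands an electronic interaction energy of -23.5 kcal/mol between the two distorted partners at the transition state at B3LYP-D3(BJ)/def2-SVP in the gas phase.

How high is the climb? Counted from the free molecules, the calculation gives a barrier in electronic energy above the separated molecules at B3LYP-D3(BJ)/def2-SVP in the gas phase that comes to 24.0 kcal/mol. From the other starting point the result is a barrier in electronic energy above the complex of the two partners at ωB97M-V/def2-TZVP//B3LYP-D3(BJ)/def2-SVP in the gas phase that comes to 32.7 kcal/mol. The blind forecast of 27.0 kcal/mol for the barrier in electronic energy above the complex of the two partners at ωB97M-V/def2-TZVP//B3LYP-D3(BJ)/def2-SVP in the gas phase was 5.7 kcal/mol too low.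

How far have the bonds come at the saddle point? For what follows, the charges are IAO charges and the bond orders are of Wiberg's kind, in the IAO basis, at B3LYP-D3(BJ)/def2-SVP. Bond by bond, O4-C2 has made 31% of its change in bond order at the transition state, and N3-C1 has made 46% of its change in bond order. On average the two forming bonds stand at 38% of their change in bond order. As to the place of the saddle point on the path, the blind forecast that the transition state would be central does not hold: the saddle point is early.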